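Let us start with what is on the board: `C[N:6]=[N+:1]=[N-:7]` and `CN(C)C(=O)[CH:2]=[CH2:4]`. In the azide a methyl group sits on N6, N1 stands in the middle of the chain, and N7 at the far end carries no substituent. The drawing puts a formal plus on N1 and a formal minus on N7. In the alkene the dimethylamide group sits on C2, with its carbonyl carbon bonded directly to that atom, and C4 is a bare methylene end. We have two ends on each molecule, and there are two ways to pair them.

One way joins N6 to C2 and N7 to C4: `C[N:6]=[N+:1]=[N-:7].CN(C)C(=O)[CH:2]=[CH2:4]>>CN(C)C(=O)[C@@H:2]1[N:6](C)[N:1]=[N:7][CH2:4]1`. We call this the substituted carbon at substituted nitrogen path, and it leads to `CN(C)C(=O)[C@H:2]1[CH2:4][N:7]=[N:1][N:6]1C`. The other way joins N6 to C4 and N7 to C2: `C[N:6]=[N+:1]=[N-:7].CN(C)C(=O)[CH:2]=[CH2:4]>>CN(C)C(=O)[C@@H:2]1[N:7]=[N:1][N:6](C)[CH2:4]1`. We call this the substituted carbon at terminal nitrogen path, and it leads to `C[N:6]1[CH2:4][C@H:2](C(=O)N(C)C)[N:7]=[N:1]1`. Two bonds form on each path, and each product is a five-membered ring. In both products C2-C4 is drawn as a single bond, and N6-N1 drops to a single bond as well. The two products differ in the neighbour of the carbon that bears the amide group: the methyl-bearing N6 in one, the bare N7 in the other. At the transition state of each path the reacting atoms form a ring of five atoms. The carbonyl group on C2 is s-cis in both, with its oxygen on the same side of its bond to C2 as the double bond.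

Now we bring in a blind forecast, made from the structures alone. The forecaster reasoned that the filled orbital of the azide would meet the empty orbital of the alkene. It mistakenly reasoned that the filled orbital would have its largest lobe on N7, when in an azide that lobe is on the substituted nitrogen, N6; it also reasoned that the empty orbital would lean toward C4. Matching those lobes as the forecaster placed them should pair N7 with C4 and N6 with C2. The forecaster expected that the amide group next to the methyl group on N6 would cost something, and that the orbital match would outweigh that cost. The forecaster expected that the substituted carbon at substituted nitrogen path would have the lower barrier. The forecaster guessed a size for that gap too.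

The level is ωB97M-V/def2-TZVP//B3LYP-D3(BJ)/def2-SVP in the gas phase, the energies are given in electronic energy and a barrier is counted from the separated molecules, unless something else is named. The blind forecast that the substituted carbon at substituted nitrogen path would have the lower barrier does not hold: the barrier in electronic energy above the separated molecules at ωB97M-V/def2-TZVP//B3LYP-D3(BJ)/def2-SVP in the gas phase on the substituted carbon at terminal nitrogen path, 13.2 kcal/mol, is lower than that on the substituted carbon at substituted nitrogen path, 15.4 kcal/mol. As for the size of the gap, the blind forecast of 2.0 kcal/mol for the gap by which the substituted carbon at substituted nitrogen path would lie below the other, both barriers taken in electronic energy above the separated molecules at ωB97M-V/def2-TZVP//B3LYP-D3(BJ)/def2-SVP in the gas phase, came out 4.2 kcal/mol too large.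

Now we set the two paths side by side. The substituted carbon at terminal nitrogen path is favoured over the substituted carbon at substituted nitrogen path, of the paths computed, and the barrier in electronic energy above the separated molecules at ωB97M-V/def2-TZVP//B3LYP-D3(BJ)/def2-SVP in the gas phase of the substituted carbon at substituted nitrogen path lies 2.2 kcal/mol above that of the substituted carbon at terminal nitrogen path.

Next we walk each path up to its saddle point. By bond order is meant the Wiberg bond order in the IAO basis, at B3LYP-D3(BJ)/def2-SVP. We take the pair N6-C2 and N7-C4 to begin with. N6-C2 has made 33% of its change in bond order at the transition state of the substituted carbon at substituted nitrogen path, and N7-C4 has made 43% of its change in bond order. Then we turn to the pair N6-C4 and N7-C2. N6-C4 has made 40% of its change in bond order at the transition state of the substituted carbon at terminal nitrogen path, and N7-C2 has made 31% of its change in bond order.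

Where on the path do these saddle points stand? The transition state is early in both paths, and the two paths are about the same in the mean share of their change in bond order that the two forming bonds have made and the synchronicity, all at the transition state.

What about the two ring products, each measured against the separate starting molecules? The reaction energy in electronic energy between the separate, relaxed molecules of the two sides at ωB97M-V/def2-TZVP//B3LYP-D3(BJ)/def2-SVP in the gas phase on the substituted carbon at substituted nitrogen path, -30.6 kcal/mol, is higher than that on the substituted carbon at terminal nitrogen path, -33.2 kcal/mol.

We finish with the barriers at the level of the geometries. The barrier in electronic energy above the separated molecules at B3LYP-D3(BJ)/def2-SVP in the gas phase on the substituted carbon at substituted nitrogen path, 9.8 kcal/mol, is higher than that on the substituted carbon at terminal nitrogen path, 8.0 kcal/mol.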